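What the forecaster could see was the drawn structures, the bonds that change, the level and the medium. What it could not see was any number from the calculation. The step as drawn is `O=[C:9]1[CH:5]=[C:4](Cl)[C@H:6]1C(F)F>>O=[C:9]=[CH:5]/[C:4](Cl)=[CH:6]/C(F)F`.

Start on the left. C9 carries the carbonyl oxygen and sits in a four-membered ring with C5, C4 and C6. C4 bears the chlorine and is drawn double-bonded to C5, and C6 bears the difluoromethyl group. On the right the ring is gone: C9-C6 breaks, C9-C5 rises to a double bond, C4-C6 rises to a double bond, and C5-C4 drops to a single bond. C9 ends up in the ketene unit, bonded to oxygen and to C5. As drawn, from left to right, this step is an electrocyclic ring opening of a cyclobutenone to a vinylketene.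

Three things have to be known: how high the climb is, how long C9-C6 is at the top, and where on the path the top lies. The forecaster reasoned that opening the four-membered ring and building the ketene unit would make the climb easier than in a plain cyclobutene. It judged that the chlorine on C4 should have only a small inductive effect. It reasoned that the difluoromethyl group on C6 would have to rotate as the ring opens. That group would turn outward and away from the ketene, and this outward turn should slightly lower the barrier. The forecaster expected C9-C6 at the transition state to be stretched past a single bond and not yet severed. The forecaster assumed that bond breaking and pi-bond formation would run roughly in step, so the transition state should sit centrally on the path and resemble neither end.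

Now the height. Energies are given in free energy (harmonic, 1 atm) at ωB97M-V/def2-TZVP//B3LYP-D3(BJ)/def2-SVP in the gas phase, unless something else is named, and a barrier is counted from the reactant at its lowest located minimum. For this ring opening the calculation gives a barrier of 24.1 kcal/mol in free energy (harmonic, 1 atm) above the reactant at its lowest located minimum at ωB97M-V/def2-TZVP//B3LYP-D3(BJ)/def2-SVP in the gas phase. The blind forecast of 27.0 kcal/mol for the barrier in free energy (harmonic, 1 atm) above the reactant at its lowest located minimum at ωB97M-V/def2-TZVP//B3LYP-D3(BJ)/def2-SVP in the gas phase was 2.9 kcal/mol too high. What of the far end? The two sides are separated by a reaction energy of -4.0 kcal/mol in free energy (harmonic, 1 atm) between the separate, relaxed molecules of the two sides at ωB97M-V/def2-TZVP//B3LYP-D3(BJ)/def2-SVP in the gas phase.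

Next comes the geometry at the top of the climb. The optimised structures have C9-C6 measuring 1.58 Å at the reactant end of the path, then C9-C6 measuring 2.12 Å at the transition state. The forecast of 2.10 Å for C9-C6 was 0.02 Å too short, which counts as a hit.

A length alone leaves open how much bonding survives there, and what has to be known next is the state of all four bonds. Bond orders are Wiberg bond orders in the IAO basis and charges are IAO charges, at B3LYP-D3(BJ)/def2-SVP. Has charge moved between the two carbons of the breaking bond? The calculation has C9 with a charge of 0.38 e at the reactant end of the path, then C9 with a charge of 0.42 e at the transition state. Its partner appears as C6 with a charge of -0.20 e at the reactant end of the path, then C6 with a charge of -0.28 e at the transition state.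

At the top of the climb the breaking bond has a C9-C6 bond order of 0.40, beside a C9-C5 bond order of 1.31 and a C4-C6 bond order of 1.28. The remaining bond carries a C5-C4 bond order of 1.42. C9-C6 stands at 58% of its change in bond order. Along the path the bonds change in one stage. So where on the path does the top lie? The blind forecast that the transition state would be central holds: the transition state is central.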